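A: Seeing `C[C@@:2]1(c2ccc(Br)cc2)[CH:6]=[CH:4][CH2:3][S:5]1(=O)=O>>C/[C:2](c1ccc(Br)cc1)=[CH:6]/[CH:4]=[CH2:3].O=[S:5]=O`, the forecaster thought that S5 should leave with its two oxygens in one motion. It expected the four remaining carbons to relax into a conjugated diene.

B: What is the name for this step?

A: The step drawn here, read from left to right, is a cheletropic loss of sulfur dioxide from a 3-sulfolene to a diene.

B: Then walk me through the drawn structures before any reasoning.

A: The starting molecule is a five-membered ring. C2 bears a methyl group and a bromophenyl group, and C3 is a methylene. C2-S5 and C3-S5 break. C2-C6 rises to a double bond, C4-C3 rises to a double bond, and C6-C4 drops to a single bond.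

B: Which end did the forecaster look at hardest?

A: It thought of C3 as a plain methylene with an ordinary bond to sulfur. The forecaster reasoned that the tertiary benzylic C2 should have a weaker bond to S5. The aryl ring was expected to stabilise partial radical or cationic character at C2. The forecaster concluded that C2-S5 should be stretched further than C3-S5 at the transition state.

B: And the energy?

A: The forecaster argued that the barrier should come from two sigma bonds that had to give way before the products could form. The aryl group on the new double bond was expected to make the step somewhat easier.

B: Where on the path should the transition state sit?

A: It should sit about midway, with both carbon-sulfur bonds elongated.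

B: Now the calculation. What is the motion at the top?

A: The calculation finds a single imaginary frequency of 295i cm-1, and along the path the bonds change in one stage. Of the stretching of the two breaking bonds in the imaginary mode, C2-S5 makes up 27%, and of the stretching of the two breaking bonds in the imaginary mode, C3-S5 makes up 73%.

B: Take the lengths one bond at a time, starting at C2.

A: Computed values for this bond are C2-S5 at 1.91 Å at the reactant end of the path and C2-S5 at 2.48 Å at the transition state. The forecast of 2.65 Å for C2-S5 came out 0.17 Å too long.

B: The methylene end?

A: There the optimised structures have C3-S5 at 1.84 Å at the reactant end of the path and C3-S5 at 2.24 Å at the transition state. The forecast of 2.30 Å for C3-S5 came out 0.06 Å too long, which counts as a hit.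

B: Side by side?

A: C2-S5 at the transition state, 2.48 Å, is longer than C3-S5, 2.24 Å.

B: How high is the climb, then?

A: What follows is electronic energy at ωB97M-V/def2-TZVP on geometries from B3LYP-D3(BJ)/def2-SVP in the gas phase wherever nothing else is named, with each barrier counted from the minimum at the reactant end of the path. The step as a whole comes with a reaction energy in electronic energy between the minima at the two ends of the path at ωB97M-V/def2-TZVP//B3LYP-D3(BJ)/def2-SVP in the gas phase that comes to 10.5 kcal/mol. For the climb, the calculation gives a barrier in electronic energy above the minimum at the reactant end of the path at ωB97M-V/def2-TZVP//B3LYP-D3(BJ)/def2-SVP in the gas phase that comes to 31.6 kcal/mol. The blind forecast of 31.0 kcal/mol for the barrier in electronic energy above the minimum at the reactant end of the path at ωB97M-V/def2-TZVP//B3LYP-D3(BJ)/def2-SVP in the gas phase came out 0.6 kcal/mol too low, which counts as a hit.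

B: How far have the bonds come at the top?

A: Charges are IAO charges and bond orders are Wiberg bond orders in the IAO basis, at B3LYP-D3(BJ)/def2-SVP. The leaving sulfur carries 1.86 e on S5 at the reactant end of the path and 1.48 e on S5 at the transition state. The two breaking bonds show a bond order of 0.25 for C2-S5 and a bond order of 0.39 for C3-S5. The carbon frame shows a bond order of 1.33 for C2-C6, a bond order of 1.34 for C4-C3 and a bond order of 1.52 for C6-C4.

B: And put as progress?

A: C2-S5 has covered 66% of the way to its product bond order, and C3-S5 has covered 49% of the way to its product bond order. On average the two breaking bonds stand at 57% of their change in bond order. The blind forecast that the transition state would be central holds: the transition state is central.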